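Which bonds have to be made and which broken in `C[n:3]1[n:1][c:8](-c2ccc(Br)cc2)[o:5][c:9]1=O>>C[N-:3][N+:1]#[C:8]c1ccc(Br)cc1.O=[C:9]=[O:5]`? C8-O5 and N3-C9 are the two bonds that break. No bond forms between atoms that were apart at the start.

The step drawn here, read from left to right, is a loss of carbon dioxide from a 1,3,4-oxadiazol-2(3H)-one to a nitrile imine.

What does the reactant look like? `C[n:3]1[n:1][c:8](-c2ccc(Br)cc2)[o:5][c:9]1=O` is a five-membered ring, and its atoms read round in the order N3, N1, C8, O5, C9. N3 is joined to N1 and to C9. C8 is joined to N1 and to O5. O5 is joined to C9, and with that all five atoms are linked.

What sits on those ring atoms? N3 bears a methyl group. C8 bears a phenyl ring, which carries a bromine atom para to the point where C8 is attached. C9 bears a carbonyl oxygen outside the ring, an atom without a label. N1 and O5 bear no group at all, so each has its two ring neighbours alone.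

Where do the two breaking bonds lie in the ring? C8-O5 and N3-C9 share no atom. Cutting both divides the ring into two fragments: one of three ring atoms, N3, N1 and C8, and one of two ring atoms, C9 and O5.

What becomes of the fragment of two ring atoms? C9 and O5 leave with the carbonyl oxygen as `O=[C:9]=[O:5]`, in which C9 stands between two oxygen atoms. C9-O5 rises to a double bond.

What becomes of the fragment of three ring atoms? It opens into the chain `C[N-:3][N+:1]#[C:8]c1ccc(Br)cc1`, which runs from the methyl group through N3 and N1 to C8 and on to the phenyl ring. As drawn, N3 carries a formal negative charge and N1 a formal positive charge. C8-N1 is drawn as a triple bond in this product. The methyl group stays on N3, and the brominated phenyl ring stays on C8.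

Counted from the minimum at the reactant end of the path, the energies are electronic, at B3LYP-D3(BJ)/def2-SVP in the gas phase; how far a bond has come is measured by the share made of its change in Wiberg bond order from end to end of the path. This step's barrier is 55.1 kcal/mol and its reaction energy +42.9 kcal/mol. The saddle point has C8-O5 at 2.47 Å (bond order 0.11) and N3-C9 at 1.67 Å (bond order 0.61).

On the mean the two breaking bonds have come 68% of their way at the saddle point; the 44 steps of its class computed alike show a median of 70%, eight of ten between 68% and 70%: this step lies at the lower edge of that span, within a point of its end. Up to a reaction energy of +37.1 kcal/mol, their median, these steps make up the less uphill half, with saddle points at a median of 70%; the other half at 70%: within a point of each other: in this class the two halves do not part; this step is of the more uphill half. Its class beside two others computed alike, in the order of their median reaction energies; each gives that median and the median of how far the bonds have come at the saddle points: 151 steps of the kind a 1,3-dipolar cycloaddition of a nitrile imine to an alkyne: -107.7 kcal/mol, 15%; 124 steps of the kind a transfer of two hydrogens from formic acid to a carbonyl group, drawn as one step: -17.4 kcal/mol, 42%; this step's own class, 44 steps: +37.1 kcal/mol, 70%. Of every 100 steps of this step's class 98 have the bond in C8-O5's place further along at the saddle point, 0 the one in N3-C9's place, and in 2 the two are level or no call can be made; in this step C8-O5 is the further along. Within 2 points of the median of this step's class: there lie eight of ten or more of its steps, and so much a next step of the class has to allow for.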